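Which bonds change in the step `FC(F)(F)[C:5]([CH:4]=[CH2:1])=[CH2:9].O=[N+]([O-])[C:6]1=[CH:3]CCC1>>O=[N+]([O-])[C@:6]12CCC[C@H:3]1[CH2:9][C:5](C(F)(F)F)=[CH:4][CH2:1]2`, what does its transition state look like, and how high is its barrier?

The ring of atoms in which the bonds change has six members and runs C1, C4, C5, C9, C3, C6 and back to C1. Partner A is `[CH2:1]=[CH:4][C:5](=[CH2:9])C(F)(F)F`, which bears C1, C4, C5 and C9, and partner B is `O=[N+]([O-])[C:6]1=[CH:3]CCC1`, which bears C3 and C6. In the drawing, C1 and C9 are the two methylene ends of partner A, C5 carries the trifluoromethyl group, C6 carries the nitro group, and C3 carries one hydrogen; C3 and C6 both belong to the five-membered ring of partner B. C1-C6 and C9-C3 are the two new bonds. C4-C5 rises to a double bond, and C1-C4, C5-C9 and C6-C3 each drop to a single bond.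

As drawn, from left to right, this step is a Diels-Alder reaction. The group on the reacting carbon of the ring sits under the diene's two inner atoms, and the ring that holds the reacting double bond points away from them.

Which pairing of filled and empty orbitals lies closer, the one that takes electrons from partner A or the one that takes them from partner B? The gap from the HOMO of partner A to the LUMO of partner B at B3LYP-D3(BJ)/def2-SVP, 4.8 eV, is smaller than the gap from the HOMO of partner B to the LUMO of partner A at B3LYP-D3(BJ)/def2-SVP, 6.1 eV.

How far have the two new bonds come at the saddle point, and what is its place between reactant and product? Charges are IAO charges and bond orders are Wiberg bond orders in the IAO basis, at B3LYP-D3(BJ)/def2-SVP. The optimised structure has C1-C6 at 2.45 Å and C9-C3 at 2.16 Å at the transition state. C1-C6 has made 24% of its change in bond order, and C9-C3 has made 39% of its change in bond order. The two forming bonds have made 31% of their change in bond order on average, and this is an early transition state. The three bonds drawn double in the partners show a bond order of 1.60 for C1-C4 at the transition state, a bond order of 1.48 for C5-C9 and a bond order of 1.43 for C6-C3. The bond between C4 and C5 has a bond order of 1.30 for C4-C5.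

How many stages does the path pass through? The path has a single stage.

How high is the climb to this saddle point, and where does the step end? Unless something else is named, an energy here is an electronic energy at ωB97M-V/def2-TZVP on geometries from B3LYP-D3(BJ)/def2-SVP in the gas phase and a barrier is counted from the separated molecules. The calculation gives a 15.0 kcal/mol barrier in electronic energy above the separated molecules at ωB97M-V/def2-TZVP//B3LYP-D3(BJ)/def2-SVP in the gas phase. The step closes with a reaction energy of -50.8 kcal/mol in electronic energy between the separate, relaxed molecules of the two sides at ωB97M-V/def2-TZVP//B3LYP-D3(BJ)/def2-SVP in the gas phase.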